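In `CO[c:3]1c(=O)o[cH:7][cH:8][cH:2]1`, C3 bears a methoxy group and stands next to the ring carbonyl carbon, while C7 bears a hydrogen and stands next to the ring oxygen. Between C3 and C7 lie C2 and C8, each bearing a hydrogen. The triple bond of `CO[C:5]#[C:1]C` runs from C5, which bears a methoxy group, to C1, which bears a methyl group.

Drawn whole, the step is `CO[c:3]1c(=O)o[cH:7][cH:8][cH:2]1.CO[C:5]#[C:1]C>>CO[C@@:3]12C(=O)O[C@@H:7]([CH:8]=[CH:2]1)[C:1](C)=[C:5]2OC`. The step drawn here, read from left to right, is a Diels-Alder reaction of a 2-pyrone with an alkyne. Two bonds form, C3-C5 and C7-C1. In the drawn product C2 and C8 share a double bond, and so do C1 and C5.

What would one expect from these structures alone? The forecaster reasoned that both new bonds would form from pi electrons. It concluded that the path would pass through one transition state in one stage. The forecaster expected C1 to be the nucleophilic end of the triple bond. It expected C7 to accept electrons most readily on the ring side. C3 would carry a donating methoxy group, and C5 would carry another one. On that match C7-C1 should change before C3-C5. The forecaster reasoned that the pyrone would give up part of its ring delocalization and that the alkyne would bend. It expected the matching at C7-C1 to lower that cost. It expected a barrier set by that balance. It also expected a central transition state.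

How many stages does the path run in? The blind forecast that the path would run in one stage holds: the path runs in one stage.

For the numbers to come, unless something else is named, an energy here is an electronic energy at B3LYP-D3(BJ)/def2-SVP in the gas phase, and a barrier is counted from the complex of the two partners. The bond orders are of Wiberg's kind, in the IAO basis and the charges are IAO charges.

The bonds to watch on the climb are C3-C5 and C7-C1. 26% into the stretch of the path in which the bonds change, the electronic energy at B3LYP-D3(BJ)/def2-SVP in the gas phase stands at 24.0 kcal/mol above the complex of the two partners; C3-C5 is 2.46 Å long (bond order 0.15), C7-C1 is 2.30 Å long (0.21).

Where does the transition state lie? The transition state lies at 36% of the stretch of the path in which the bonds change. The blind forecast that the transition state would be central does not hold: judged by how far the bond changes have come at the transition state, 30% on average (under 40% early, over 60% late), the transition state is early; the per cent of the stretch says where it lies on the way, which is another measure.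

How high is the barrier? The calculation gives a barrier in electronic energy above the complex of the two partners at ωB97M-V/def2-TZVP//B3LYP-D3(BJ)/def2-SVP in the gas phase that comes to 28.6 kcal/mol. The path's own profile has a barrier in electronic energy above the complex of the two partners at B3LYP-D3(BJ)/def2-SVP in the gas phase that comes to 25.2 kcal/mol. The blind forecast of 22.0 kcal/mol for the barrier in electronic energy above the complex of the two partners at B3LYP-D3(BJ)/def2-SVP in the gas phase lies 3.2 kcal/mol under the calculated value.

Do the two new bonds change together or one after the other? The blind forecast that C7-C1 would change before C3-C5 along the path has the numbers leaning its way: they put C7-C1 ahead, though not by enough on every measure for a firm call.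

Then look at C3-C5 and C7-C1 once more. 49% into the stretch of the path in which the bonds change, the electronic energy at B3LYP-D3(BJ)/def2-SVP in the gas phase stands at 21.7 kcal/mol above the complex of the two partners; C3-C5 is 2.24 Å long (bond order 0.38), C7-C1 is 1.99 Å long (0.57).

The point at 49% of that stretch is not the path's end: its energy stands 51.8 kcal/mol above the minimum at the product end of the path. The calculation finds a reaction energy of -30.1 kcal/mol in electronic energy between the minima at the two ends of the path at B3LYP-D3(BJ)/def2-SVP in the gas phase.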